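Read the groups on and next to the reacting atoms straight off the drawing: `Cl[C:3]#[N+:6][O-:5].CC[C:8]#[C:2]C(=O)OC>>CC[c:8]1[c:3](Cl)[n:6][o:5][c:2]1C(=O)OC`. As drawn, from left to right, this step is a 1,3-dipolar cycloaddition of a nitrile oxide to an alkyne.

The nitrile oxide is `[O-:5][N+:6]#[C:3]Cl`, a linear-drawn chain of C3, N6 and O5 with a chlorine on C3 as its one substituent. C3 and N6 are joined by a triple bond. N6 carries the formal plus charge and O5 the formal minus charge, and O5 bears nothing else. The alkyne is `CC[C:8]#[C:2]C(=O)OC`, with its triple bond between C8 and C2. C8 bears an ethyl group. C2 bears a methyl ester, attached through the ester's carbonyl carbon, so that carbonyl group stands right next to a reacting atom. Neither alkyne carbon carries a hydrogen, and the two ends of the alkyne bear different groups.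

The drawing pairs them in one particular way: the chlorine-bearing C3 bonds to the ethyl-bearing C8, and O5 bonds to the ester-bearing C2. Two bonds form, C3-C8 and O5-C2, and no bond breaks as drawn. The triple bonds C3-N6 and C8-C2 both end up as ring bonds. At the saddle point the reacting atoms form a ring of five atoms.

The product, `CC[c:8]1[c:3](Cl)[n:6][o:5][c:2]1C(=O)OC`, has a new five-membered ring of three carbons, one nitrogen and one oxygen. It carries no formal charges, and C3 keeps its chlorine, C8 its ethyl group and C2 its ester.

Both barriers are electronic energies in the gas phase, counted from the separated molecules, on geometries from B3LYP-D3(BJ)/def2-SVP. This step's barrier reads 14.3 kcal/mol at M06-2X/def2-TZVP and 11.0 kcal/mol at ωB97M-V/def2-TZVP, a move by -3.3 kcal/mol. The class's own record, 107 steps computed alike: a median move of -2.9 kcal/mol, eight of ten from -3.8 kcal/mol to -1.5 kcal/mol: this step lies inside that span. Add the class's median to a barrier at M06-2X/def2-TZVP: in eight of ten or more of these steps the sum lay within 1.4 kcal/mol of the barrier at ωB97M-V/def2-TZVP; on a next step of the class allow for as much. For this step the sum is 11.4 kcal/mol and the barrier at ωB97M-V/def2-TZVP 11.0 kcal/mol: 0.4 kcal/mol apart, within the allowance.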